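The forecaster could see the structures and the bonds marked for change, and nothing of the calculation: no energy, no distance, no charge. The step as drawn is `C/[N:4]=[C:2](\C)[O:7][c:9]1ccccc1C(F)F>>C[N:4]([C:2](C)=[O:7])[c:9]1ccccc1C(F)F`. The step drawn here, read from left to right, is a Chapman rearrangement.

What can be read off the drawing? In the reactant, O7 carries the aryl ring through C9, and the ring carbon next to C9 bears the difluoromethyl group. C2 holds O7, a methyl group and a double bond to N4, and N4 carries the other methyl group. In the product, C9 is bonded to N4, and O7 is a carbonyl oxygen on C2. C9-N4 forms and C9-O7 breaks. O7-C2 rises to a double bond, and C2-N4 drops to a single bond. What the drawing cannot give is a height for the barrier, a length for either bond at the transition state, or the place of that transition state along the path.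

The forecaster reasoned that N4, C2, O7 and C9 would be held in one closed cycle. It reasoned that a shift through such a cycle should be costly. The nitrogen lone pair would have to reach the ring carbon at a short, bent angle. The forecaster expected the ortho difluoromethyl group to trim the barrier somewhat. The forecaster concluded with one figure for the barrier. The forecaster assumed that C9 would stand between two heteroatoms of similar size. It argued that a roughly symmetric cycle and a downhill reaction should give a nearly balanced structure. It expected C9-O7 to be stretched and C9-N4 to be slightly longer still. It guessed a central transition state.

Each of these items needs its own test. Is there one passage between the two minima, or are there several? The optimised structure has a single imaginary frequency of 570i cm-1, and the path has a single stage.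

How much does that passage cost? A figure means nothing until its terms are fixed: what follows is free energy (harmonic, 1 M) at PBE0-D3(BJ)/def2-SVP on geometries from B3LYP-D3(BJ)/def2-SVP in the gas phase wherever nothing else is named, with each barrier counted from the minimum at the reactant end of the path. The calculation puts the step at a barrier in free energy (harmonic, 1 M) above the minimum at the reactant end of the path at PBE0-D3(BJ)/def2-SVP//B3LYP-D3(BJ)/def2-SVP in the gas phase that comes to 35.4 kcal/mol. The blind forecast of 38.0 kcal/mol for the barrier in free energy (harmonic, 1 M) above the minimum at the reactant end of the path at PBE0-D3(BJ)/def2-SVP//B3LYP-D3(BJ)/def2-SVP in the gas phase was 2.6 kcal/mol too high.

What does the step pay back? Its balance is a reaction energy of -18.4 kcal/mol in free energy (harmonic, 1 M) between the minima at the two ends of the path at PBE0-D3(BJ)/def2-SVP//B3LYP-D3(BJ)/def2-SVP in the gas phase.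

Next comes the geometry, and a distance at the saddle point says little without its reference. On the oxygen side there stands a C9-O7 distance of 1.38 Å at the reactant end of the path, and next comes a C9-O7 distance of 1.67 Å at the transition state. The forecast of 1.95 Å for C9-O7 was 0.28 Å too long. On the nitrogen side the product marks the target with a C9-N4 distance of 1.43 Å at the product end of the path, and the computed structure has a C9-N4 distance of 1.80 Å at the transition state. The forecast of 2.05 Å for C9-N4 was 0.25 Å too long.

Lengths alone do not tell how much bonding is present, so another measure is needed. For what comes now, the charges are IAO charges and the bond orders are of Wiberg's kind, in the IAO basis, at B3LYP-D3(BJ)/def2-SVP. The two bonds at C9 come to C9-N4 with a bond order of 0.53 at the transition state and C9-O7 with a bond order of 0.61. What about the two bonds of the other part of the molecule, between N4 and O7? In the calculation they carry O7-C2 with a bond order of 1.24 and C2-N4 with a bond order of 1.58.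

Where does the charge stand? Only pairs can answer that, each a reactant value and a saddle-point value. The nitrogen end has a charge of -0.32 e on N4 at the reactant end of the path and then a charge of -0.20 e on N4 at the transition state. The oxygen end has a charge of -0.34 e on O7 at the reactant end of the path and then a charge of -0.40 e on O7 at the transition state. The migrating carbon has a charge of 0.21 e on C9 at the reactant end of the path and then a charge of 0.25 e on C9 at the transition state.

One question remains: where on the path does this structure lie? Two measures bear on it, the distance covered and the motion across the saddle. C9-N4 has covered 53% of the way to its product bond order, and C9-O7 has covered 38% of the way to its product bond order. The two forming and breaking bonds have made 46% of their change in bond order on average. In the motion itself, C9-N4 makes up 47% of the stretching of the two forming and breaking bonds in the imaginary mode, and C9-O7 makes up 53% of the stretching of the two forming and breaking bonds in the imaginary mode. The blind forecast that the transition state would be central holds: the saddle point is central.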